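`C/[C:6](=[CH:8]/[CH-:7]O)[NH+:3]=[CH2:5]`

Student: In this ring closure, how do I follow what happens between the open chain and the ring, and where does the top of the hill lie?

Let us begin with the bonds. One bond has to be made, C7-C5, and it forms between the two ends of the chain. No bond is broken outright. Look at the open reactant, `C/[C:6](=[CH:8]/[CH-:7]O)[NH+:3]=[CH2:5]`. C7 carries the hydroxyl group and a formal negative charge; it is joined to C8, which is drawn with a double bond to C6. C6 bears a methyl group and is attached to N3, and N3 has a formal positive charge and a double bond to the methylene carbon C5. Now look at the product, `C[C:6]1=[CH:8][CH:7](O)[CH2:5][NH:3]1`. Here C7 is joined to C5, so a ring of five atoms has closed, made of N3, C5, C7, C8 and C6. In the drawing, C5-N3 drops to a single bond, and both formal charges are gone. The reacting atoms at the transition state also form a ring of five atoms.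

That leaves several things open, and the drawings alone cannot settle them. How long is C7-C5 at the points along the way? Where on the path does the transition state come? How high is the barrier? Does the closure pass through one stage or through several?

Two conventions are needed for the walk along the path. For the bonds, the bond orders are of Wiberg's kind, in the IAO basis. For the energies, unless something else is named, an energy here is an electronic energy at B3LYP-D3(BJ)/def2-SVP in the gas phase, and a barrier is counted from the minimum at the reactant end of the path.

Start near the reactant end and keep your eye on the gap between the carbon with the hydroxyl group and the methylene carbon: at 26% of the stretch of the path in which the bonds change the electronic energy at B3LYP-D3(BJ)/def2-SVP in the gas phase is 5.2 kcal/mol above the minimum at the reactant end of the path, with C7-C5 at 2.70 Å (bond order 0.27).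

The next thing to ask is where the summit stands. In the calculation, the transition state comes at 37% of the stretch of the path in which the bonds change. Judged by how far the bond changes have come, the transition state is early. The height of that summit comes out as a barrier in electronic energy above the minimum at the reactant end of the path at B3LYP-D3(BJ)/def2-SVP in the gas phase that comes to 6.1 kcal/mol. On the same geometries, a second level of theory yields a barrier in electronic energy above the minimum at the reactant end of the path at ωB97M-V/def2-TZVP//B3LYP-D3(BJ)/def2-SVP in the gas phase that comes to 4.1 kcal/mol.

How far along must we go until the new bond has reached the midpoint of its change? The computed bond orders say that C7-C5 is half changed at 54% of the stretch of the path in which the bonds change.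

You also asked, in effect, whether there is a resting place on the way. On that point, the path has a single stage.

What remains is the product end. Look once again at the same pair of carbon atoms, now as neighbours in the ring, and at the energy there: at 100% of the stretch of the path in which the bonds change the electronic energy at B3LYP-D3(BJ)/def2-SVP in the gas phase is 28.4 kcal/mol below the minimum at the reactant end of the path, with C7-C5 at 1.66 Å (bond order 0.93).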